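One bond has to be made and one has to be broken in `C[SiH:8](C)[CH2:3][C:1](c1ccc(OC(F)(F)F)cc1)=[O:6]>>C[SiH:8](C)[O:6][C:1](c1ccc(OC(F)(F)F)cc1)=[CH2:3]`. As drawn, from left to right, this step is a 1,3-shift of a silyl group from carbon to oxygen. The bond to make is Si8-O6, and the bond to break is Si8-C3.

The reactant is a ketone. C1 is the carbonyl carbon, double-bonded to O6, and it carries two other groups: the methylene carbon C3 and a benzene ring. On that six-membered ring a trifluoromethoxy group stands para to C1, joined to the ring through its own oxygen. None of the atoms of that group or of the ring is among those whose bonds change. C3 carries two hydrogens and is bonded to C1 and to the silicon, Si8. Si8 carries two methyl groups and one hydrogen, making it a dimethylsilyl group. Read along the chain, the four reacting atoms run Si8, C3, C1, O6, with silicon at one end and the carbonyl oxygen at the other. Si8 and O6 share no bond in the reactant; they stand three bonds apart along that chain. Neither molecule has a formal charge.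

The product is a silyl enol ether. Si8-O6 is its new bond, C3-C1 rises to a double bond, and C1-O6 drops to a single bond. O6 now bears C1 and Si8, C3 is a terminal methylene with its two hydrogens and no silicon, and C1 bears O6 and the benzene ring alongside its double bond to C3.

The geometries come from B3LYP-D3(BJ)/def2-SVP; the barriers, electronic energies in the gas phase, count from the reactant at its lowest located minimum. Between B3LYP-D3(BJ)/def2-SVP and ωB97M-V/def2-TZVP this step's barrier moves by -3.3 kcal/mol: from 32.5 kcal/mol to 29.2 kcal/mol. Among the 118 steps of its class computed alike the median move is -3.5 kcal/mol; between -4.1 kcal/mol and -2.7 kcal/mol lie eight of ten: this step lies inside that span. In eight of ten or more of these steps the class's median, added to the barrier at B3LYP-D3(BJ)/def2-SVP, gave the barrier at ωB97M-V/def2-TZVP to within 0.8 kcal/mol: on a next step of the class computed alike allow for that much. For this step too the sum came within the allowance: 29.0 kcal/mol, 0.2 kcal/mol from its barrier at ωB97M-V/def2-TZVP; with nothing added the two barriers lie 3.3 kcal/mol apart; this step is itself among the 118 steps counted.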